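`[CH:1]#[N+:6][O-:2].O=C(C1CC1)[CH:7]=[CH2:8]`

Two bonds have to be made: C1-C7 forms between the carbon end of `[CH:1]#[N+:6][O-:2]` and the substituted alkene carbon of `[CH2:8]=[CH:7]C(=O)C1CC1`, and O2-C8 forms between the oxide oxygen and the methylene end. No bond is broken outright. In the drawn structures C1-N6 drops to a double bond and C7-C8 drops to a single bond, so the three atoms C1, N6 and O2 and the two alkene carbons end up in one heterocycle, `O=C(C1CC1)[C@@H:7]1[CH:1]=[N:6][O:2][CH2:8]1`, which carries the cyclopropyl ketone group on C7. At the transition state the reacting atoms form a ring of five atoms, with the enone s-trans. How high is the saddle point, and above what is it counted? A convention comes before any number: barriers are counted from the separated molecules; unless something else is named they are given in electronic energy, in the gas phase, at ωB97M-V/def2-TZVP//B3LYP-D3(BJ)/def2-SVP. Under this convention the calculation gives an 11.8 kcal/mol barrier in electronic energy above the separated molecules at ωB97M-V/def2-TZVP//B3LYP-D3(BJ)/def2-SVP in the gas phase. Is there a second starting point for the count? The same saddle point also stands as a 16.5 kcal/mol barrier in electronic energy above the complex of the two partners at ωB97M-V/def2-TZVP//B3LYP-D3(BJ)/def2-SVP in the gas phase. How far apart do the two zeros lie at the level that supplied the geometries? There, counted from the complex of the two partners the barrier in electronic energy at B3LYP-D3(BJ)/def2-SVP in the gas phase is 5.6 kcal/mol higher than counted from the separated molecules. One caution: in a basis of this size each partner borrows the other's basis functions once the two are close, which lowers the complex and the transition state by a few kcal/mol against the separated molecules (basis-set superposition). The next question is what other levels of theory make of the same structures. Side by side, keeping the structures of the saddle point and of the minima on both sides as B3LYP-D3(BJ)/def2-SVP gave them, the barrier in electronic energy above the separated molecules in the gas phase is 8.3 kcal/mol at B3LYP-D3(BJ)/def2-SVP, 6.1 kcal/mol at B3LYP-D3(BJ)/6-31G(d), 12.2 kcal/mol at M06-2X/6-311+G(d,p), 9.0 kcal/mol at PBE0-D3(BJ)/def2-TZVP and 11.8 kcal/mol at ωB97M-V/def2-TZVP. Each of these can be set against the geometry's own level. For the basis set of Pople type, in electronic energy in the gas phase, the change from B3LYP-D3(BJ)/def2-SVP to B3LYP-D3(BJ)/6-31G(d)//B3LYP-D3(BJ)/def2-SVP lowers the barrier, counted from the separated molecules, by 2.2 kcal/mol. For the second functional, in electronic energy in the gas phase, the change from B3LYP-D3(BJ)/def2-SVP to M06-2X/6-311+G(d,p)//B3LYP-D3(BJ)/def2-SVP raises the barrier, counted from the separated molecules, by 3.9 kcal/mol. For the third, in electronic energy in the gas phase, the change from B3LYP-D3(BJ)/def2-SVP to PBE0-D3(BJ)/def2-TZVP//B3LYP-D3(BJ)/def2-SVP moves the barrier, counted from the separated molecules, by 0.6 kcal/mol, which counts as about the same. What remains is the medium, represented by continuum models of two solvents, each in two variants. For the first acetonitrile model, going from the gas phase to a conductor-like polarizable continuum model of acetonitrile at B3LYP-D3(BJ)/def2-SVP, in electronic energy, raises the barrier, counted from the separated molecules, by 1.8 kcal/mol. With the other model of that solvent, going from the gas phase to the SMD (solvation model based on density) continuum model of acetonitrile at B3LYP-D3(BJ)/def2-SVP, in electronic energy, moves the barrier, counted from the separated molecules, by 1.0 kcal/mol, which counts as about the same. Turning to toluene, going from the gas phase to a conductor-like polarizable continuum model of toluene at B3LYP-D3(BJ)/def2-SVP, in electronic energy, moves the barrier, counted from the separated molecules, by 0.9 kcal/mol, which counts as about the same. Finally, going from the gas phase to the SMD (solvation model based on density) continuum model of toluene at B3LYP-D3(BJ)/def2-SVP, in electronic energy, moves the barrier, counted from the separated molecules, by 0.7 kcal/mol, which counts as about the same.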